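`[CH:9]#[CH:4].c1cncc([S:1][OH:3])c1>>c1cncc([S@:1]([CH:4]=[CH2:9])=[O:3])c1`

`[CH:9]#[CH:4].COc1ccc([S:1][OH:3])cc1>>COc1ccc([S@:1]([CH:4]=[CH2:9])=[O:3])cc1`

As drawn, from left to right, either reaction is a syn addition of a sulfenic acid to an alkyne over five centres, giving the vinyl sulfoxide.

The single change between the two structures is the group on S1. In the 3-pyridyl member it is a six-membered ring with one ring nitrogen, and that nitrogen lies one ring carbon away from the carbon bearing S1. In the 4-methoxyphenyl member it is a benzene ring with a methoxy group on the ring carbon across from the carbon bearing S1. The ring is bonded directly to S1, an atom that gains a bond; the ring nitrogen and the methoxy group are further off. The rest of the drawing is the same for both members. One starting molecule is ethyne, with C4 and C9 joined by a triple bond and one hydrogen on each carbon. The other is the sulfenic acid, in which S1 holds the ring and O3, and O3 holds H3. C4-S1 forms, C9-H3 forms, and O3-H3 breaks. H3 thus passes from O3 to C9. C9-C4 drops from a triple bond to a double bond, and S1-O3 rises from a single bond to a double bond. Each product is a vinyl sulfoxide: S1 carries the ring, O3 and the vinyl group through C4, and C9 is the terminal carbon bearing the former H3.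

The zero of both barriers is the separated molecules; each structure is the one optimised in the gas phase, with the solvent model added by a single-point calculation; two barriers that lie 1.0 kcal/mol or less apart count as too close to call; electronic energy and the level B3LYP-D3(BJ)/def2-SVP apply to every barrier here.

The barriers in the gas phase are 8.1 kcal/mol for the 3-pyridyl member and 7.3 kcal/mol for the 4-methoxyphenyl member, a gap of 0.8 kcal/mol: too close to call.

The 3-pyridyl member's barrier stands at 11.7 kcal/mol and the 4-methoxyphenyl member's at 10.5 kcal/mol in a conductor-like polarizable continuum model of acetonitrile; the gap is 1.2 kcal/mol, and the lower barrier is the 4-methoxyphenyl member's.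

With the change of medium the 3-pyridyl member's barrier moves by +3.6 kcal/mol and the 4-methoxyphenyl member's by +3.2 kcal/mol; the gap, the 4-methoxyphenyl member's barrier less the 3-pyridyl member's, goes from -0.8 kcal/mol to -1.2 kcal/mol: a move of 0.4 kcal/mol.

Taking the counted pairs of the class together, 274 pairs of 197 reactions, a barrier's move has a median size of 3.0 kcal/mol, a gap's move one of 0.3 kcal/mol, and eight of ten gaps move by no more than 0.8 kcal/mol; of the 119 pairs whose gap is called in the gas phase, the order in the conductor-like model of acetonitrile is the same in 99, the reverse in none and too close to call in 20; the count takes in this pair too.

When a further pair of the class is taken up, the gap in the conductor-like model of acetonitrile is usually found within 0.8 kcal/mol of the gap in the gas phase; a barrier by itself moves by 3.0 kcal/mol in the median, at least twice as far as a gap (0.3 kcal/mol); none of these numbers says how accurate the continuum model is.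

For this pair the gap's move is 0.4 kcal/mol: within the 0.8 kcal/mol that covers eight cases of ten; the order of the two is too close to call in the gas phase and called in the conductor-like model of acetonitrile, with the 4-methoxyphenyl member the lower.

How often such an estimate holds was counted on some computed cases of the class; for further cases it may hold less often.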